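Notes to self on what "the barrier" means for a single saddle point. Bonds to make in `[CH:2]#[N+:3][CH2-:4].C[CH:5]=[O:1]>>C[C@H:5]1[CH:2]=[N:3][CH2:4][O:1]1`: C2-C5 and C4-O1. Nothing is drawn as breaking, C2-N3 drops from a triple to a double bond, and C5-O1 drops to a single bond. C2 and C4 are the two ends of `[CH:2]#[N+:3][CH2-:4]`, with N3 between them. C5 is the carbonyl carbon of `C[CH:5]=[O:1]`, the one carrying the methyl group, and O1 is its oxygen. The product `C[C@H]1C=NCO1` is a five-membered ring with one oxygen and one nitrogen in it. As drawn, from left to right, this step is a 1,3-dipolar cycloaddition of a nitrile ylide to a carbonyl group.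

How high is the saddle point? And what becomes of that height as the kind of energy changes? Ground rules for these numbers: barriers are counted from the separated molecules; unless something else is named they are given in electronic energy, in the gas phase, at ωB97M-V/def2-TZVP//B3LYP-D3(BJ)/def2-SVP. Start with the plain case: the saddle point sits at a barrier of 2.6 kcal/mol in electronic energy above the separated molecules at ωB97M-V/def2-TZVP//B3LYP-D3(BJ)/def2-SVP in the gas phase.

Now up the ladder of energies, one kind at a time. Zero-point energy comes in next, and the step then has a barrier of 4.8 kcal/mol in electronic energy with zero-point energy above the separated molecules at ωB97M-V/def2-TZVP//B3LYP-D3(BJ)/def2-SVP in the gas phase. For enthalpy the calculation gives a barrier of 3.8 kcal/mol in enthalpy above the separated molecules at ωB97M-V/def2-TZVP//B3LYP-D3(BJ)/def2-SVP in the gas phase. Free energy is the next kind, and here going from electronic energy to free energy (harmonic, 1 atm) at B3LYP-D3(BJ)/def2-SVP in the gas phase raises the barrier, counted from the separated molecules, by 13.7 kcal/mol. Taken as a barrier of its own, the step carries a barrier of 16.3 kcal/mol in free energy (harmonic, 1 atm) above the separated molecules at ωB97M-V/def2-TZVP//B3LYP-D3(BJ)/def2-SVP in the gas phase. With the Grimme treatment of the low modes, the step has a barrier of 16.4 kcal/mol in free energy (low modes after Grimme, 1 atm) above the separated molecules at ωB97M-V/def2-TZVP//B3LYP-D3(BJ)/def2-SVP in the gas phase.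

One definition to keep: a standard state is the fixed reference concentration of each dissolved species to which a free energy is referred. On that new footing the harmonic treatment has a barrier of 14.4 kcal/mol in free energy (harmonic, 1 M) above the separated molecules at ωB97M-V/def2-TZVP//B3LYP-D3(BJ)/def2-SVP in the gas phase. The Grimme treatment on the same footing comes to a barrier of 14.5 kcal/mol in free energy (low modes after Grimme, 1 M) above the separated molecules at ωB97M-V/def2-TZVP//B3LYP-D3(BJ)/def2-SVP in the gas phase.

Where does the step lead? The step shows a -48.4 kcal/mol reaction energy in electronic energy between the minima at the two ends of the path at B3LYP-D3(BJ)/def2-SVP in the gas phase. The path has a -55.9 kcal/mol reaction energy in electronic energy between the minima at the two ends of the path at ωB97M-V/def2-TZVP//B3LYP-D3(BJ)/def2-SVP in the gas phase.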